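`CC[N+:3](=[CH2:9])[O-:1].C[C:5]([N+](=O)[O-])=[CH2:4]`

Five atoms make up the ring in which the bonds change: O1, N3, C9, C4 and C5. Before any number is allowed in, what can the drawing itself settle? For the ethyl member the whole step is `CC[N+:3](=[CH2:9])[O-:1].C[C:5]([N+](=O)[O-])=[CH2:4]>>CC[N:3]1[CH2:9][CH2:4][C@@:5](C)([N+](=O)[O-])[O:1]1`. Two bonds form, C9-C4 and O1-C5. C9-N3 drops to a single bond, and C4-C5 drops to a single bond. The product `CC[N:3]1[CH2:9][CH2:4][C@@:5](C)([N+](=O)[O-])[O:1]1` carries those five atoms as a closed ring, with N3 and O1 still bonded to each other. All four members share this bond list.

The alkene `[CH2:4]=[C:5](C)[N+](=O)[O-]` is the same molecule throughout. C5 bears a methyl group and a nitro group, and C4 is a plain methylene end. On the other partner, C9 is a methylene end too, and O1 carries the formal negative charge beside the positive N3. One new bond thus joins two methylene ends, and the other joins oxygen to the carbon that holds the nitro group.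

What differs from member to member? The group on N3 and nothing else. The four partners are `[CH2:9]=[N+:3]([O-:1])CC` for the ethyl member, `[CH2:9]=[N+:3]([O-:1])CC(=O)OC` for the (methoxycarbonyl)methyl member, `C=CC[N+:3](=[CH2:9])[O-:1]` for the allyl member and `[CH2:9]=[N+:3]([O-:1])C1CC1` for the cyclopropyl member. That group stands on a ring atom, yet on neither of the atoms that gain a new bond: N3 is the neighbour of C9 and of O1. The drawings also allow a grouping. In three members the group is bound to N3 through a methylene carbon, and in the cyclopropyl member through a ring carbon. Among the three, that methylene carbon carries a methyl group in the ethyl member, an ester group in the (methoxycarbonyl)methyl member and a carbon-carbon double bond in the allyl member.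

So what has to be known? How high is each barrier? How far has each new bond come at the transition state? How does charge stand on the reacting atoms? And how much energy lies between the two sides of each reaction? None of these can be read from a drawing.

A common ruler comes before any energy: the level is ωB97M-V/def2-TZVP//B3LYP-D3(BJ)/def2-SVP in the gas phase and the energies are given in electronic energy, unless something else is named; a barrier is counted from the separated molecules. Each member's transition state is the exo one; the endo paths are not compared here. In the calculation, in rising order of the barrier in electronic energy above the separated molecules at ωB97M-V/def2-TZVP//B3LYP-D3(BJ)/def2-SVP in the gas phase: the (methoxycarbonyl)methyl member, 6.7 kcal/mol, and the allyl member, 6.9 kcal/mol, about the same; the cyclopropyl member, 8.3 kcal/mol, and the ethyl member, 8.3 kcal/mol, about the same. How wide is that spread, stated as one number? The members cover a range of 1.6 kcal/mol between the lowest and the highest value of the barrier in electronic energy above the separated molecules at ωB97M-V/def2-TZVP//B3LYP-D3(BJ)/def2-SVP in the gas phase in the series. A careful reader also asks what a second method gives for the same structures. The calculation has a range of 2.0 kcal/mol between the lowest and the highest value of the barrier in electronic energy above the separated molecules at B3LYP-D3(BJ)/def2-SVP in the gas phase in the series.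

An energy leaves the structure at the saddle point open, and the terms for describing it need fixing: charges are IAO charges and bond orders are Wiberg bond orders in the IAO basis, at B3LYP-D3(BJ)/def2-SVP. Where on the path does the saddle point stand? Computed for the series, the transition state is early in all four members.

Which of the two new bonds has come further? At the transition state of the ethyl member, C9-C4 is further along than O1-C5. In figures, C9-C4 has made 45% of its change in bond order at the transition state of the ethyl member, and O1-C5 has made 24% of its change in bond order. Does the ring carbon on N3 alter that account? For the cyclopropyl member, C9-C4 has made 49% of its change in bond order at the transition state of the cyclopropyl member, while O1-C5 has made 21% of its change in bond order. The two groups with an unsaturated carbon need checking as well. Here C9-C4 has made 45% of its change in bond order at the transition state of the allyl member, and O1-C5 has made 24% of its change in bond order. Likewise C9-C4 has made 42% of its change in bond order at the transition state of the (methoxycarbonyl)methyl member, and O1-C5 has made 24% of its change in bond order.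

A bond order is one measure, and a distance is another. How long is O1-C5 at that point? In the optimised structures, in rising order of the length of O1-C5 at the transition state: the (methoxycarbonyl)methyl member, 2.24 Å, and the allyl member, 2.24 Å, and the ethyl member, 2.24 Å, about the same; the cyclopropyl member, 2.33 Å.

What about charge? The atom to ask about is C4, the methylene end of the alkene. The calculation places -0.30 e on C4 at the transition state of the ethyl member, -0.30 e on C4 at the transition state of the allyl member and -0.30 e on C4 at the transition state of the (methoxycarbonyl)methyl member. The cyclopropyl member has -0.28 e on C4 at the transition state of the cyclopropyl member.

One quantity remains open: the energy between the separate molecules and the ring product. As computed, in rising order of the reaction energy in electronic energy between the separate, relaxed molecules of the two sides at ωB97M-V/def2-TZVP//B3LYP-D3(BJ)/def2-SVP in the gas phase: the (methoxycarbonyl)methyl member, -43.0 kcal/mol; the allyl member, -40.9 kcal/mol; the cyclopropyl member, -39.6 kcal/mol, and the ethyl member, -39.6 kcal/mol, about the same. Does the reaction energy go along with the barrier here?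

Among the four members, in every pair that differs in both, the lower barrier in electronic energy above the separated molecules at ωB97M-V/def2-TZVP//B3LYP-D3(BJ)/def2-SVP in the gas phase goes with the lower reaction energy between the separate, relaxed molecules of the two sides.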